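At the reactant end of the path, before any bond has started to change, two separate molecules are present: `C/[N+:1]([CH2-:2])=[CH:9]\C#N.CN(C)[CH:3]=[CH2:4]>>CN(C)[C@@H:3]1[CH2:2][N:1](C)[C@H:9](C#N)[CH2:4]1`.

The step drawn here, read from left to right, is a 1,3-dipolar cycloaddition of an azomethine ylide to an alkene.

What is the first molecule? It is the azomethine ylide `[CH2-:2]/[N+:1](C)=[CH:9]/C#N`, whose reacting part is a chain of three atoms: C2, N1 and C9. C2 is a methylene end with two hydrogens, and it carries the formal negative charge. N1, in the middle of the chain, carries the formal positive charge and a methyl group, and a double bond joins it to C9. C9 bears one hydrogen and a cyano group.

What is the second molecule? It is the alkene `[CH2:4]=[CH:3]N(C)C`, with a double bond between C3 and C4. C3 bears one hydrogen and a dimethylamino group, attached through its nitrogen. C4 is a methylene end with two hydrogens.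

Which atoms are joined? Each end of the ylide chain meets one end of the alkene. C9-C4 forms between the cyano-bearing carbon and the methylene end of the alkene. C2-C3 forms between the methylene end of the ylide and the carbon with the dimethylamino group. Two new bonds form, and no bond breaks as drawn. C4-C3 drops to a single bond.

What comes out at the other end of the path? The product `CN(C)[C@H:3]1[CH2:4][C@@H:9](C#N)[N:1](C)[CH2:2]1` is a saturated five-membered ring with one nitrogen. Going round it, the atoms run N1, C2, C3, C4, C9 and back to N1. N1 now has three single bonds and no formal charge, and it keeps its methyl group. C2 and C4 are ring methylene groups. C3 keeps the dimethylamino group and C9 keeps the cyano group, with C4 between them.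

What do the four joining carbons bear? C3 and C9 each carry a group other than hydrogen, while C2 and C4 carry hydrogens alone. Each new bond therefore joins a substituted carbon to a methylene carbon: C9 to C4, and C3 to C2. N1, next to both C2 and C9, holds the methyl group.

What shape has the transition state? It is endo.

How far have the two new bonds come at the saddle point?

Energies are electronic, at B3LYP-D3(BJ)/def2-SVP in the gas phase, counted from the complex of the two partners; how far a bond has come means the share made of its change in Wiberg bond order between the path's two ends. The step has a barrier of 11.2 kcal/mol and a reaction energy of -37.1 kcal/mol. At the saddle point C9-C4 measures 2.28 Å (bond order 0.34) and C2-C3 measures 2.35 Å (bond order 0.33). The 258 steps of its class, computed alike, have a median of 27% for how far the two forming bonds have come at the saddle point, and eight of ten lie between 20% and 30%; here it is 34% on the mean: this step lies over the upper end of that span. Up to a reaction energy of -43.0 kcal/mol, their median, these steps make up the more downhill half, with saddle points at a median of 26%; the other half at 27%: within a point of each other: in this class the two halves do not part; this step is of the less downhill half. Beside two other classes computed alike, from the most downhill on, each with its median reaction energy and the median of how far the bonds have come at its saddle points: this step's own class, 258 steps: -43.0 kcal/mol, 27%; 251 steps of the kind a [2+2] cycloaddition of two ketenes to a 4-alkylidene beta-lactone (the diketene type): -30.8 kcal/mol, 33%; 49 steps of the kind a loss of carbon monoxide from a pyrrole-2,3-dione to an imidoylketene: +39.7 kcal/mol, 75%. On a next step of this step's class allow for 7 points to either side of the class's median: eight of ten or more of its steps lie within that. For steps of this kind the more reliable ωB97M-V/def2-TZVP puts the reaction energy about 9 kcal/mol lower than B3LYP-D3(BJ)/def2-SVP does, which would make it about -46 kcal/mol for this step. At ωB97M-V/def2-TZVP the median reaction energy for this step's class would be about -52 kcal/mol in place of -43.0 kcal/mol. At ωB97M-V/def2-TZVP the median reaction energy for the loss of carbon monoxide from a pyrrole-2,3-dione to an imidoylketene would be about +31 kcal/mol in place of +39.7 kcal/mol.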